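Frontier orbitals to start with, for this step: `COC[S-:6].COc1ccccc1[S:3][S:9]C>>COC[S:6][S:9]C.COc1ccccc1[S-:3]`. Here partner A is `COC[S-:6]`, which bears S6, and partner B is `COc1ccccc1[S:3][S:9]C`, which bears S3 and S9. The calculation places the HOMO of partner A at -5.1 eV at B3LYP-D3(BJ)/ma-def2-SVP (with p functions on hydrogen) and the LUMO of partner A at 0.5 eV at B3LYP-D3(BJ)/ma-def2-SVP (with p functions on hydrogen). Beside them stand the HOMO of partner B at -6.4 eV at B3LYP-D3(BJ)/ma-def2-SVP (with p functions on hydrogen) and the LUMO of partner B at -1.6 eV at B3LYP-D3(BJ)/ma-def2-SVP (with p functions on hydrogen). Which filled orbital faces the narrower gap to an empty one on the other molecule? The gap from the HOMO of partner A to the LUMO of partner B at B3LYP-D3(BJ)/ma-def2-SVP (with p functions on hydrogen), 3.4 eV, is smaller than the gap from the HOMO of partner B to the LUMO of partner A at B3LYP-D3(BJ)/ma-def2-SVP (with p functions on hydrogen), 6.9 eV.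

The step drawn here, read from left to right, is a thiol-disulfide exchange, in which a thiolate attacks one sulfur of a disulfide and the other sulfur leaves as a thiolate. This calculation treats one thiolate anion and one disulfide in a continuum model of the solvent, with no explicit solvent molecule and with no thiol or added base.

Now the drawing itself, atom by atom. S6 carries the negative charge and is bonded to a methylene carbon that also bears a methoxy group. S9 carries a methyl group. S3 is bonded to the benzene ring, and the neighbouring ring carbon bears a second methoxy group. One bond forms, S6-S9, and one breaks, S9-S3. In the drawn products the negative charge stands on S3. Both changes happen at S9, so that atom is the centre of everything below.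

Questions for the saddle point. How long are the two sulfur-sulfur contacts there? The optimised structure has 2.60 Å for S6-S9 and 2.40 Å for S9-S3 at the transition state. For scale, the ends of the path offer S9-S3 at 2.11 Å at the reactant end of the path and S6-S9 at 2.09 Å at the product end of the path. The motion across the saddle point is a mode with a single imaginary frequency of 116i cm-1. In that mode, S6-S9 makes up 57% of the stretching of the two forming and breaking bonds in the imaginary mode, and S9-S3 makes up 43% of the stretching of the two forming and breaking bonds in the imaginary mode.

The charges are IAO charges and the bond orders are of Wiberg's kind, in the IAO basis, at B3LYP-D3(BJ)/ma-def2-SVP (with p functions on hydrogen). How far has each bond come? The saddle point has S6-S9 with a bond order of 0.40 at the transition state and S9-S3 with a bond order of 0.56. As fractions of the whole change, S6-S9 stands at 39% of its change in bond order, and S9-S3 stands at 42% of its change in bond order. Where does that place the structure between the two ends? The transition state is central. How much charge has crossed between the partners by then? Partner A has given up 0.42 e of charge at the transition state, and partner B has taken up 0.42 e of charge at the transition state.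

On to energies. Unless something else is named, an energy here is an electronic energy at ωB97M-V/def2-TZVP on geometries from B3LYP-D3(BJ)/ma-def2-SVP (with p functions on hydrogen) in a conductor-like polarizable continuum model of water and a barrier is counted from the separated molecules; the geometries were optimised in that medium too. What does it cost to bend each partner into its saddle-point shape? The electronic distortion energy of partner A at B3LYP-D3(BJ)/ma-def2-SVP (with p functions on hydrogen) in a conductor-like polarizable continuum model of water, 0.1 kcal/mol, is smaller than that of partner B, 10.4 kcal/mol. Set against that cost is an electronic interaction energy of -13.6 kcal/mol between the two distorted partners at the transition state at B3LYP-D3(BJ)/ma-def2-SVP (with p functions on hydrogen) in a conductor-like polarizable continuum model of water.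

How high is the climb for the whole step? The calculation gives a barrier of 4.4 kcal/mol at ωB97M-V/def2-TZVP//B3LYP-D3(BJ)/ma-def2-SVP (with p functions on hydrogen) in a conductor-like polarizable continuum model of water, in electronic energy, above the separated molecules.

And where does the step end? Computed across the two sides, the answer is a reaction energy of -5.7 kcal/mol at ωB97M-V/def2-TZVP//B3LYP-D3(BJ)/ma-def2-SVP (with p functions on hydrogen) in a conductor-like polarizable continuum model of water, in electronic energy, between the separate, relaxed molecules of the two sides.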